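`CS[C:6](=[S:1])[O:2][c:4]1ccccc1-c1ccc(Cl)cc1`

Take the left-hand structure first, and read it with me from the middle out. C6 is the carbon to start from: it carries a methylthio group, a double bond to S1 and a single bond to O2. O2 in turn is bonded to C4, and C4 is a carbon of a six-membered benzene ring. Now look next door to C4. The neighbouring ring carbon bears a second benzene ring, and that second ring has a chlorine at the position opposite its link to the first. You therefore have a chlorophenyl substituent right beside C4. Here is the whole step as drawn: `CS[C:6](=[S:1])[O:2][c:4]1ccccc1-c1ccc(Cl)cc1>>CS[C:6]([S:1][c:4]1ccccc1-c1ccc(Cl)cc1)=[O:2]`.

As drawn, from left to right, this step is a 1,3 shift of an aryl group from oxygen to sulfur in O-aryl thiono compounds.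

Now compare the two sides. Notice what stays put: the chlorine, both benzene rings and the methylthio group appear left and right alike. The link between the two benzene rings is also drawn the same on both sides. On the right, C4 is bonded to S1, and O2 has lost its link to the ring. C4-S1 forms and C4-O2 breaks. C4 is the atom where the forming bond and the breaking bond meet. The right-hand drawing also has O2 double-bonded to C6 and S1 single-bonded to it. O2-C6 rises to a double bond, and C6-S1 drops to a single bond.

Now we walk the path, from the reactant end towards the product end, and for that you need two conventions. What follows is electronic energy at B3LYP-D3(BJ)/def2-SVP in the gas phase, with each barrier counted from the minimum at the reactant end of the path, wherever nothing else is named. By bond order is meant the Wiberg bond order in the IAO basis. The path has a single stage.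

Watch C4 with its two partners, S1 and O2. 26% into the stretch of the path in which the bonds change, the electronic energy at B3LYP-D3(BJ)/def2-SVP in the gas phase stands at 32.5 kcal/mol above the minimum at the reactant end of the path; C4-S1 is 2.46 Å long (bond order 0.21), C4-O2 is 1.66 Å long (0.72).

Where does the transition state lie along that stretch? 49% of the stretch of the path in which the bonds change lies before the transition state. Early or late is judged here by the bond orders: on average the two forming and breaking bonds have come 54% of their way at the transition state (early under 40%, late over 60%), which makes it central; the place on the way, in per cent of the stretch, is a second measure.

And how high is it? The computed path has a barrier that comes to 40.8 kcal/mol in electronic energy above the minimum at the reactant end of the path at B3LYP-D3(BJ)/def2-SVP in the gas phase. Right beside it stands a barrier that comes to 42.4 kcal/mol in electronic energy above the minimum at the reactant end of the path at ωB97M-V/def2-TZVP//B3LYP-D3(BJ)/def2-SVP in the gas phase.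

Stay with C4, S1 and O2, and read the lengths and bond orders once more. 97% into the stretch of the path in which the bonds change, the electronic energy at B3LYP-D3(BJ)/def2-SVP in the gas phase stands at 16.1 kcal/mol above the minimum at the reactant end of the path; C4-S1 is 2.00 Å long (bond order 0.93), C4-O2 is 2.27 Å long (0.04).

From the point at 97% of that stretch the energy has 27.8 kcal/mol yet to fall to the minimum at the product end of the path. For the whole step you have a reaction energy that comes to -11.7 kcal/mol in electronic energy between the minima at the two ends of the path at B3LYP-D3(BJ)/def2-SVP in the gas phase.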